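Problem. The imine `[H]/N=C(/C)C=C=N` closes to a ring according to `[H]/[N:2]=[C:3](/C)[CH:4]=[C:8]=N>>[H]/N=[C:8]1\[NH:2][C:3](C)=[CH:4]1`. How high is the barrier above the reactant, and how long is N2-C8 at the transition state? The answer is wanted in the following convention. Bond orders (Wiberg, IAO basis) and IAO charges are ours, at B3LYP-D3(BJ)/def2-SVP on the geometries of the RGD1 data set. The saddle point and the energies are that set's own: electronic energies at B3LYP-D3/TZVP in the gas phase, each side as the set optimised it. The set assigned the saddle point to this reaction with a trained classifier, and it reports no path followed from it at a DFT level.

Solution. In the reactant N2 is doubly bonded to C3, which bears a methyl group and is singly bonded to C4. C4 is doubly bonded to C8, and C8 carries a second double bond to the terminal nitrogen. In the product N2 is bonded to C8, so a ring of four atoms has closed. N2-C8 forms, and it is the only new bond. C4-C8 drops to a single bond, C3-C4 rises to a double bond, and C3-N2 drops to a single bond. Each nitrogen keeps its hydrogen on both sides. At the transition state the reacting atoms form a ring of four atoms.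

The forecaster reasoned that the lone pair on N2 could attack the cumulene carbon C8 in a nearly planar manner, which should lower the barrier. The forecaster argued that the small ring, a rotation about C3-C4 and the bending at C8 would raise it again. The forecaster judged that the cumulated carbon would be a weaker electrophile than that of a ketene. For the forming bond, it reasoned that the small ring would keep N2 and C8 close at a fairly late saddle point.

For the height of the saddle point the calculation gives a 26.6 kcal/mol barrier above the reactant. On this energy, the blind forecast of 33.0 kcal/mol for the barrier lies 6.4 kcal/mol over the calculated value. The ring closure has a reaction energy of 11.6 kcal/mol. The way back has a 14.9 kcal/mol reverse barrier above the product. The optimised saddle point shows N2-C8 at 1.95 Å at the transition state and an N2-C8 bond order of 0.49. The forecast of 1.95 Å for N2-C8 is exactly the calculated value and counts as a hit.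

In short: a barrier of 26.6 kcal/mol above the reactant at B3LYP-D3/TZVP; N2-C8 at 1.95 Å at the transition state.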